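The first reaction, `C/[CH:7]=[CH:6]/[CH:9]=[CH2:1].CC/[CH:8]=[N:5]/C>>CC[C@H:8]1[CH2:1][CH:9]=[CH:6][C@H:7](C)[N:5]1C`, joins a diene and an imine. The diene bears a methyl group on C7 and ends in a methylene carbon, C1, while the imine bears a methyl group on N5 and an ethyl group on C8. The second reaction, `C/[CH:7]=[CH:6]/[CH:9]=[CH2:1].C/[N:5]=[CH:8]/C1OCCO1>>C[C@H:7]1[CH:6]=[CH:9][CH2:1][C@H:8](C2OCCO2)[N:5]1C`, keeps the diene and the methyl group on N5 and replaces the ethyl group by a 1,3-dioxolan-2-yl group, whose carbon bound to C8 bears two oxygen atoms. Two bonds form in each reaction, C1-C8 and C7-N5. C8-N5, C1-C9 and C6-C7 drop to single bonds, and C9-C6 rises to a double bond. The varied group sits on C8, an atom that gains a bond.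

The forecaster reasoned that the comparison came down to the group on C8. It pictured the diene as the electron-rich partner and the imine as the electron-poor one. The two oxygen atoms of the 1,3-dioxolan-2-yl group would drain electron density from C8 and lower the acceptor orbital of the imine. The ethyl group was thought to push density toward C8 and raise that acceptor level. The 1,3-dioxolan-2-yl member should therefore have the lower barrier, and a definite gap was expected between the two barriers.

Unless something else is named, barriers are counted from the separated molecules and given in electronic energy, in the gas phase, at ωB97M-V/def2-TZVP//B3LYP-D3(BJ)/def2-SVP. The blind forecast that the 1,3-dioxolan-2-yl member would have the lower barrier holds: the barrier in electronic energy above the separated molecules at ωB97M-V/def2-TZVP//B3LYP-D3(BJ)/def2-SVP in the gas phase for the 1,3-dioxolan-2-yl member, 19.7 kcal/mol, is lower than that for the ethyl member, 23.5 kcal/mol. For the size of the gap, the blind forecast of 2.5 kcal/mol for the gap by which the 1,3-dioxolan-2-yl member would lie below the other, both barriers taken in electronic energy above the separated molecules at ωB97M-V/def2-TZVP//B3LYP-D3(BJ)/def2-SVP in the gas phase, came out 1.3 kcal/mol too small, which counts as a hit. In the calculation, the barrier in electronic energy above the separated molecules at ωB97M-V/def2-TZVP//B3LYP-D3(BJ)/def2-SVP in the gas phase of the ethyl member lies 3.8 kcal/mol above that of the 1,3-dioxolan-2-yl member.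

By bond order is meant the Wiberg bond order in the IAO basis, by charge the IAO charge, at B3LYP-D3(BJ)/def2-SVP. The question at the transition state concerns C1-C8, at the varied atom, and its partner C7-N5. At the transition state of the 1,3-dioxolan-2-yl member, C7-N5 and C1-C8 are about equally far along. For the evenness of the change across the two forming bonds, the synchronicity at the transition state of the 1,3-dioxolan-2-yl member, 0.98, is larger than that at the transition state of the ethyl member, 0.90. On the position along the path, the transition state is early in both members. The two members are about the same in the mean share of their change in bond order that the two forming bonds have made, the charge on C1 and the charge on C7, all at the transition state.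

The atoms of the former imine bond come next. At the varied atom, the charge on C8 at the transition state of the 1,3-dioxolan-2-yl member, -0.03 e, is more negative than that at the transition state of the ethyl member, 0.01 e. At its neighbour in the forming ring, the charge on N5 at the transition state of the 1,3-dioxolan-2-yl member, -0.28 e, is more negative than that at the transition state of the ethyl member, -0.25 e.

The end of the step is the ring of the product, and there the reaction energy in electronic energy between the separate, relaxed molecules of the two sides at ωB97M-V/def2-TZVP//B3LYP-D3(BJ)/def2-SVP in the gas phase for the ethyl member, -30.9 kcal/mol, is higher than that for the 1,3-dioxolan-2-yl member, -34.2 kcal/mol. A second pair of barriers closes the comparison: the barrier in electronic energy above the separated molecules at B3LYP-D3(BJ)/def2-SVP in the gas phase for the ethyl member, 18.2 kcal/mol, is higher than that for the 1,3-dioxolan-2-yl member, 12.0 kcal/mol.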